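The groups at the reacting atoms can be read straight from the drawing: `O=[C:4]=[CH:3]C(F)(F)F.CC(C(C)C)=[C:1]=[O:9]>>C/C(C(C)C)=[C:1]1\[C@H:3](C(F)(F)F)[C:4](=O)[O:9]1`. The step drawn here, read from left to right, is a [2+2] cycloaddition of two ketenes to a 4-alkylidene beta-lactone (the diketene type).

In `O=[C:4]=[CH:3]C(F)(F)F`, C3 is the end carbon of the ketene unit and carries one hydrogen and a trifluoromethyl group. C4 is the central carbon of that unit, double-bonded to C3 on one side and to its own oxygen on the other. In `CC(C(C)C)=[C:1]=[O:9]`, C1 is the central carbon of the ketene unit, double-bonded to O9 on one side and, on the other, to a carbon that bears a methyl group and an isopropyl group. That outer carbon carries no hydrogen.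

Two bonds form, and each joins one ketene to the other. C3-C1 forms between the end carbon of the trifluoromethyl ketene and the central carbon of its partner. C4-O9 forms between the central carbon of the trifluoromethyl ketene and the oxygen of its partner. C3-C4 drops to a single bond, and C1-O9 drops to a single bond. The oxygen on C4 keeps its double bond to that carbon, and C1 keeps its double bond to the carbon with the methyl and isopropyl groups.

New in `C/C(C(C)C)=[C:1]1\[C@H:3](C(F)(F)F)[C:4](=O)[O:9]1` is a four-membered ring of C1, C3, C4 and O9. C3 now bears the ring's only hydrogen and the trifluoromethyl group and is drawn with a defined configuration, C4 is the lactone carbonyl carbon, and C1 carries the outer double bond, drawn with a defined arrangement.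

Electronic energies in the gas phase, barriers from the separated molecules; both levels on geometries from B3LYP-D3(BJ)/def2-SVP. Between B3LYP/def2-SVP and B3LYP-D3(BJ)/def2-SVP this step's barrier moves by -5.9 kcal/mol: from 30.2 kcal/mol to 24.3 kcal/mol. The class's own record, 266 steps computed alike: a median move of -6.1 kcal/mol, eight of ten from -7.6 kcal/mol to -4.8 kcal/mol: this step lies inside that span. A next step of this class computed alike: its barrier at B3LYP/def2-SVP plus the class's median, give or take 1.5 kcal/mol, is what to expect at B3LYP-D3(BJ)/def2-SVP: it held in eight of ten or more of these steps. For this step the sum is 24.1 kcal/mol and the barrier at B3LYP-D3(BJ)/def2-SVP 24.3 kcal/mol: 0.2 kcal/mol apart, within the allowance.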